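Student: For `C1O[C-:4]1[NH+:1]=[CH2:7].O[CH3:8]>>O[CH2:8][CH2:7][NH:1][CH:4]1CO1`, what does the step ask of its bonds, how high is its barrier, and what margin do I keep on a further step of this sort?

Tutor: C8-C7 and C4-H8 have to be made, C8-H8 has to be broken, and C7-N1 drops to a single bond. A class here gathers steps in which the same bonds change; in this step a carbon-carbon bond forms, a carbon-hydrogen bond forms, a carbon-hydrogen bond breaks and a carbon-nitrogen double bond becomes a single bond; its fellow members are steps that start from two molecules, from a public data set, recomputed here. The class takes in which changing bonds share an atom and leaves out all else in a structure; in size the members go up to 9 non-hydrogen atoms.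

Look at the first molecule, `C1O[C-:4]1[NH+:1]=[CH2:7]`, which is drawn with two formal charges. C4 carries the negative charge and stands in a three-membered ring with an oxygen and a methylene carbon. Outside the ring, C4 is bonded to N1 and bears no hydrogen. N1 carries the positive charge and one hydrogen, and its double bond runs to C7, a methylene end. The second molecule is methanol, `O[CH3:8]`. Its carbon, C8, bears the hydroxy group and three hydrogens, and H8 is one of those three.

New in the product, `O[CH2:8][CH2:7][NH:1][CH:4]1CO1`, is a two-carbon chain on nitrogen. C8 now bears the hydroxy group, two hydrogens and C7, while C7 bears two hydrogens and N1. N1 is an uncharged amine nitrogen with one hydrogen, and C4 bears the former H8 and no formal charge.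

In this class two molecules meet at the saddle point; level, geometries and harmonic frequencies: B3LYP-D3(BJ)/def2-SVP; ideal gases, 298.15 K, 1 atm each; barriers count from the separated molecules. A Gibbs free energy of activation adds to the electronic barrier the changes in zero-point energy, thermal enthalpy and, times minus the temperature, entropy. This step's barrier: 19.1 kcal/mol in electronic energy, 28.8 kcal/mol in free energy; the correction is +9.7 kcal/mol. At the saddle point the two partners travel and tumble as one body; the free motion that is lost shows in the entropy term, +11.8 kcal/mol by itself. +9.7 kcal/mol is the median correction over 47 of the class's steps, and +8.0 kcal/mol to +11.7 kcal/mol holds four in five of them; the step told here lies inside that range. A margin of 2.0 kcal/mol around the electronic barrier plus 9.7 kcal/mol took in at least four in five of these steps: keep it for a further step. On this step the rule predicts 28.8 kcal/mol, the calculation finds 28.8 kcal/mol, 0.0 kcal/mol away, inside the margin.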